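I take the drawing as it stands: `CC(C)[N:5]([C:4](C)=[O:2])[SiH3:9]>>CC(C)/[N:5]=[C:4](\C)[O:2][SiH3:9]`. The forecaster thought straight away of silicon and its readiness to take on an extra bond. The step drawn here, read from left to right, is a 1,3-shift of a silyl group from nitrogen to oxygen.

I read the two sides. On the left Si9 is bonded to N5, and C4 carries O2 as a carbonyl. N5 also bears an isopropyl group, and C4 bears a methyl group. On the right Si9 is bonded to O2, and N5 is joined to C4 by a double bond. Si9-O2 forms and Si9-N5 breaks. N5-C4 rises to a double bond, and C4-O2 drops to a single bond.

Back to the forecaster. The forecaster pictured silicon bound to N5 and O2 at once. It reasoned that the planar conjugated unit of N5, C4 and O2 would keep O2 within reach of Si9. It expected a trigonal bipyramidal silicon with both heteroatoms in the axial positions. It judged that this expansion of coordination would come readily to silicon. The forecaster argued that the step would trade a silicon-nitrogen bond for a stronger silicon-oxygen bond and give up the amide conjugation. It concluded that the driving force would be weak. Pentacoordinate silicon and a weak driving force should fix the height of the barrier. The forecaster expected a roughly symmetric transition state. Si9-N5 should be stretched from its normal length. Si9-O2 should be stretched beyond a normal single bond. The saddle point should lie centrally along the path.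

Now the calculation. I start with the breaking bond. The calculation has Si9-N5 at 1.80 Å at the reactant end of the path. The saddle point has Si9-N5 at 2.03 Å at the transition state. The forecast of 2.05 Å for Si9-N5 was 0.02 Å too long, which counts as a hit.

I commit to that and take the forming bond. The optimised structure gives Si9-O2 at 1.92 Å. The forecast of 2.00 Å for Si9-O2 was 0.08 Å too long, which counts as a hit. The product carries Si9-O2 at 1.71 Å at the product end of the path.

Next I want bond orders. Bond orders are Wiberg bond orders in the IAO basis and charges are IAO charges, at B3LYP-D3(BJ)/def2-SVP. How far has each bond come? The saddle point carries a bond order of 0.46 for Si9-O2 at the transition state beside a bond order of 0.47 for Si9-N5. Around C4 I find a bond order of 1.55 for N5-C4 and a bond order of 1.28 for C4-O2. I put this as progress. Si9-O2 stands at 58% of its change in bond order, and Si9-N5 stands at 46% of its change in bond order. The two forming and breaking bonds have made 52% of their change in bond order on average, and I note a synchronicity of 0.88 at the transition state. The blind forecast that the transition state would be central holds: the saddle point is central. Along the path the bonds change in one stage.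

Now the charges, each atom at both points. For silicon I write down Si9 with a charge of 0.74 e at the reactant end of the path, then Si9 with a charge of 0.78 e at the transition state. For nitrogen I have N5 with a charge of -0.44 e at the reactant end of the path, then N5 with a charge of -0.35 e at the transition state. For oxygen I note O2 with a charge of -0.48 e at the reactant end of the path, then O2 with a charge of -0.54 e at the transition state.

Energy comes at the end. What follows is electronic energy at ωB97M-V/def2-TZVP on geometries from B3LYP-D3(BJ)/def2-SVP in the gas phase wherever nothing else is named, with each barrier counted from the minimum at the reactant end of the path. The step carries a reaction energy in electronic energy between the minima at the two ends of the path at ωB97M-V/def2-TZVP//B3LYP-D3(BJ)/def2-SVP in the gas phase that comes to 2.5 kcal/mol. Does the medium move the barrier? Going from the gas phase to the SMD (solvation model based on density) continuum model of acetonitrile at B3LYP-D3(BJ)/def2-SVP, in electronic energy, moves the barrier, counted from the reactant at its lowest located minimum, by 0.3 kcal/mol, which counts as about the same. Going from the gas phase to the SMD (solvation model based on density) continuum model of toluene at B3LYP-D3(BJ)/def2-SVP, in electronic energy, moves the barrier, counted from the reactant at its lowest located minimum, by 0.1 kcal/mol, which counts as about the same. Now the barrier itself, one functional after another. With the saddle point and the minima on both sides kept as optimised at B3LYP-D3(BJ)/def2-SVP, the barrier in electronic energy above the minimum at the reactant end of the path in the gas phase comes to 12.9 kcal/mol at B3LYP-D3(BJ)/def2-SVP, 11.6 kcal/mol at M06-2X/def2-TZVP, 10.1 kcal/mol at PBE0-D3(BJ)/def2-TZVP, 12.7 kcal/mol at ωB97X-D/def2-SVP and 10.6 kcal/mol at ωB97M-V/def2-TZVP. The blind forecast of 22.0 kcal/mol for the barrier in electronic energy above the minimum at the reactant end of the path at ωB97M-V/def2-TZVP//B3LYP-D3(BJ)/def2-SVP in the gas phase was 11.4 kcal/mol too high.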